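`Clc1cccc([N+:1]([BH3-:7])=[CH2:9])c1>>Clc1cccc([N:1]([BH2:7])[CH3:9])c1`

`COc1ccc([N+:1]([BH3-:7])=[CH2:9])cc1>>COc1ccc([N:1]([BH2:7])[CH3:9])cc1`

The two reactions drawn here belong to one class: read from left to right, each is a hydride shift from boron to carbon in the Lewis adduct of a borane and an imine.

What stays the same in the 3-chlorophenyl member and the 4-methoxyphenyl member is the reacting core: N1 is bonded to B7, which bears three hydrogens, to C9, a methylene carbon joined to N1 by a double bond, and to a substituted phenyl ring. As drawn, N1 has a positive formal charge and B7 a negative one. H7 is one of the three hydrogens on B7. In the same step the H7-C9 bond forms, the B7-H7 bond breaks, and C9-N1 drops to a single bond. The one group that is changed is the aryl group on N1. In the 3-chlorophenyl member it is a phenyl ring with chlorine meta to the ring carbon bonded to N1; in the 4-methoxyphenyl member it is a phenyl ring with a methoxy group para to that carbon. The aryl group sits directly on N1, an atom next to both B7 and C9, and the chlorine and the methoxy group stand further off, on the ring. Each product is uncharged: N1 carries the aryl group, a methyl group that contains C9 and H7, and B7, which now bears two hydrogens.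

The numbers compared are electronic energies at B3LYP-D3(BJ)/def2-SVP; no lower barrier is named where the two lie within 1.0 kcal/mol; no structure is optimised anew in the solvent model: the geometries are the gas-phase ones; a barrier means, for both members, the height above the reactant at its lowest located minimum. In the gas phase one finds a barrier of 26.2 kcal/mol for the 3-chlorophenyl member and of 28.0 kcal/mol for the 4-methoxyphenyl member: the 3-chlorophenyl member has the lower barrier, by 1.8 kcal/mol. The barriers in a conductor-like polarizable continuum model of acetonitrile are 29.2 kcal/mol for the 3-chlorophenyl member and 30.9 kcal/mol for the 4-methoxyphenyl member: the 3-chlorophenyl member has the lower barrier, by 1.7 kcal/mol. Going from the gas phase to the conductor-like model of acetonitrile, the barrier of the 3-chlorophenyl member moves by +3.0 kcal/mol, that of the 4-methoxyphenyl member by +2.9 kcal/mol; with its sign, as the 4-methoxyphenyl member's barrier less the 3-chlorophenyl member's, the gap reads +1.8 kcal/mol and then +1.7 kcal/mol: a move of 0.1 kcal/mol. For the 115 pairs counted in this class, which 80 reactions make up, the same change of medium moves a barrier by 2.7 kcal/mol in the median and a pair's gap by 0.5 kcal/mol, sizes without sign; eight of ten gaps move by 1.0 kcal/mol or less; among the 75 pairs with a called gap in the gas phase the order is the same in the conductor-like model of acetonitrile for 65, the other way round for none and too close to call for 10; this pair is one of those counted. For a further pair of this class, carry the gap over from the gas phase to the conductor-like model of acetonitrile unchanged and allow 1.0 kcal/mol, which covers eight cases of ten; a barrier by itself moves by 2.7 kcal/mol in the median, at least twice as far as a gap (0.5 kcal/mol); how true the continuum model is lies outside these numbers. This pair's gap moves by 0.1 kcal/mol, within the allowance of 1.0 kcal/mol; the 3-chlorophenyl member has the lower barrier in the gas phase and in the conductor-like model of acetonitrile alike: the order holds.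

How often such an estimate holds was counted on some computed cases of the class; for further cases it may hold less often.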